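`CC(C)/[CH:8]=[S+:7]/[O-:3].C/[CH:5]=[CH:4]\CC#N`

The ring in which the bonds change has five atoms, C8, S7, O3, C5 and C4, labelled in the reaction `CC(C)/[CH:8]=[S+:7]/[O-:3].C/[CH:5]=[CH:4]\CC#N>>CC(C)[C@H:8]1[S:7][O:3][C@H:5](C)[C@@H:4]1CC#N`. As drawn, from left to right, this step is a 1,3-dipolar cycloaddition of a sulfine (a thiocarbonyl oxide) to an alkene. This sulfine has two forms, and this step starts from the one with the larger group on carbon across from the oxygen; its barrier and reaction energy count from that form alone. In the first molecule C8 carries the isopropyl group, S7 bears the formal positive charge and O3 the formal negative charge. In the second, C5 carries the methyl group and C4 the cyanomethyl group. Two bonds form, C8-C4 and O3-C5. C8-S7 drops to a single bond, and C4-C5 drops to a single bond. The transition state is exo, with methyl as the reference group.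

What number belongs to the barrier of this one saddle point? How far does that number move with the kind of energy, and how far with the point from which the count starts? A convention has to come before any answer: unless the sentence names something else, read every energy as electronic energy at ωB97M-V/def2-TZVP on geometries from B3LYP-D3(BJ)/def2-SVP in the gas phase and every barrier as measured from the separated molecules. On that convention the calculation gives a 19.2 kcal/mol barrier at ωB97M-V/def2-TZVP//B3LYP-D3(BJ)/def2-SVP in the gas phase, in electronic energy, above the separated molecules.

The bare electronic energy is only the beginning of the series of kinds. With the vibrations' zero-point term included, the saddle point has a 20.5 kcal/mol barrier at ωB97M-V/def2-TZVP//B3LYP-D3(BJ)/def2-SVP in the gas phase, in electronic energy with zero-point energy, above the separated molecules. The next kind brings a 19.9 kcal/mol barrier at ωB97M-V/def2-TZVP//B3LYP-D3(BJ)/def2-SVP in the gas phase, in enthalpy, above the separated molecules. The computed free energy comes out as a 34.0 kcal/mol barrier at ωB97M-V/def2-TZVP//B3LYP-D3(BJ)/def2-SVP in the gas phase, in free energy (harmonic, 1 atm), above the separated molecules. The treatment of low modes after Grimme gives each vibration an entropy between that of a harmonic oscillator and that of a free rotor, nearer the rotor the softer the vibration, while zero-point energy and enthalpy stay harmonic. This treatment yields a 34.5 kcal/mol barrier at ωB97M-V/def2-TZVP//B3LYP-D3(BJ)/def2-SVP in the gas phase, in free energy (low modes after Grimme, 1 atm), above the separated molecules. A change of standard state in the harmonic treatment gives a 32.1 kcal/mol barrier at ωB97M-V/def2-TZVP//B3LYP-D3(BJ)/def2-SVP in the gas phase, in free energy (harmonic, 1 M), above the separated molecules. The same change with the treatment of low modes gives a 32.6 kcal/mol barrier at ωB97M-V/def2-TZVP//B3LYP-D3(BJ)/def2-SVP in the gas phase, in free energy (low modes after Grimme, 1 M), above the separated molecules.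

From where, then, is the barrier counted? The two partners can be taken apart, or as the complex that they form, and the distance between these two zeros is itself a computed quantity. Counted from the complex of the two partners the barrier in electronic energy at B3LYP-D3(BJ)/def2-SVP in the gas phase is 10.6 kcal/mol higher than counted from the separated molecules. The depth of the complex is no sharp number here: in a double-zeta basis close partners borrow each other's basis functions, and that lowers both the complex and the transition state by a few kcal/mol against the separated molecules. Seen from the complex, the calculation has a 25.9 kcal/mol barrier at ωB97M-V/def2-TZVP//B3LYP-D3(BJ)/def2-SVP in the gas phase, in electronic energy, above the complex of the two partners. The corresponding free-energy count stands at a 29.1 kcal/mol barrier at ωB97M-V/def2-TZVP//B3LYP-D3(BJ)/def2-SVP in the gas phase, in free energy (harmonic, 1 atm), above the complex of the two partners. With the low modes treated after Grimme, the climb from the complex is a 28.0 kcal/mol barrier at ωB97M-V/def2-TZVP//B3LYP-D3(BJ)/def2-SVP in the gas phase, in free energy (low modes after Grimme, 1 atm), above the complex of the two partners.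

Past the saddle point the path leads to `CC(C)[C@H]1SO[C@H](C)[C@@H]1CC#N`, with the ring closed. The step has a reaction energy of -31.1 kcal/mol at ωB97M-V/def2-TZVP//B3LYP-D3(BJ)/def2-SVP in the gas phase, in electronic energy, between the minima at the two ends of the path. Beside it stands a reaction energy of -35.6 kcal/mol at B3LYP-D3(BJ)/def2-SVP in the gas phase, in electronic energy, between the minima at the two ends of the path.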